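I read the drawing first. The 3-pyridyl member is this reaction: `CC[C:4](C)=[N+:9]=[N-:3].c1cncc(C[C:8]#[CH:7])c1>>CC[C@:4]1(C)[N:9]=[N:3][C:8](Cc2cccnc2)=[CH:7]1`. The trifluoromethoxy member is this one: `CC[C:4](C)=[N+:9]=[N-:3].FC(F)(F)OC[C:8]#[CH:7]>>CC[C@:4]1(C)[N:9]=[N:3][C:8](COC(F)(F)F)=[CH:7]1`. The dipole is the same in both. C4 carries an ethyl and a methyl group, N9 is the central nitrogen, and N3 is the terminal one. C7 is the alkyne carbon that bears hydrogen. C8 is the other alkyne carbon, and it bears a methylene. Two bonds form: C4-C7 and N3-C8. The product holds a ring of five atoms. C7-C8 drops to a double bond, and C4-N9 drops to a single bond.

What differs? I find one group, on that methylene. It stands next to C8 and sits on no reacting atom. One member has a 3-pyridyl ring there and the other has a trifluoromethoxy group.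

The forecaster reasoned that two alkyl groups on C4 would make the dipole electron-rich. It expected donation from the dipole into the empty orbital of the alkyne. The forecaster thought both groups would act by induction through the saturated spacer. It reasoned that anything draining the triple bond should lower the barrier. It judged the trifluoromethoxy group the stronger inductive pull and the pyridyl ring the milder one. It expected the trifluoromethoxy member to have the lower barrier, and it guessed the size of the gap.

Energies now: here the level is ωB97M-V/def2-TZVP//B3LYP-D3(BJ)/def2-SVP in the gas phase, energies are told in electronic energy and a barrier is measured from the separated molecules, save where something else is named. The blind forecast that the trifluoromethoxy member would have the lower barrier holds: the barrier in electronic energy above the separated molecules at ωB97M-V/def2-TZVP//B3LYP-D3(BJ)/def2-SVP in the gas phase for the 3-pyridyl member, 10.2 kcal/mol, is higher than that for the trifluoromethoxy member, 8.2 kcal/mol. The size of the gap comes next: the blind forecast of 0.8 kcal/mol for the gap by which the trifluoromethoxy member would lie below the other, both barriers taken in electronic energy above the separated molecules at ωB97M-V/def2-TZVP//B3LYP-D3(BJ)/def2-SVP in the gas phase, came out 1.2 kcal/mol too small, which counts as a hit. As one difference between the members, the barrier in electronic energy above the separated molecules at ωB97M-V/def2-TZVP//B3LYP-D3(BJ)/def2-SVP in the gas phase of the 3-pyridyl member lies 2.0 kcal/mol above that of the trifluoromethoxy member.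

I turn to the two transition states and fix my terms: the bond orders are of Wiberg's kind, in the IAO basis and the charges are IAO charges, at B3LYP-D3(BJ)/def2-SVP. The group stands one carbon away from C8. I ask about N3-C8, then about C4-C7. The two members are about the same in the share of its change in bond order that C4-C7 has made, the share of its change in bond order that N3-C8 has made, the charge on C4 and the charge on N3, all at the transition state.

That leaves the alkyne carbons. At C8, the trifluoromethoxy member has a charge of -0.08 e on C8 at the transition state of the trifluoromethoxy member, and the 3-pyridyl member has a charge of -0.06 e on C8 at the transition state of the 3-pyridyl member. At the other end of the triple bond, the charge on C7 at the transition state of the 3-pyridyl member, -0.26 e, is more negative than that at the transition state of the trifluoromethoxy member, -0.23 e.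

Where on the path do these saddle points stand? The transition state is early in both members.

Now the end of the step, the closed ring. The reaction energy in electronic energy between the separate, relaxed molecules of the two sides at ωB97M-V/def2-TZVP//B3LYP-D3(BJ)/def2-SVP in the gas phase for the trifluoromethoxy member, -63.3 kcal/mol, and that for the 3-pyridyl member, -62.3 kcal/mol, are about the same.

One last look, at the method that gave the geometries. The barrier in electronic energy above the separated molecules at B3LYP-D3(BJ)/def2-SVP in the gas phase for the trifluoromethoxy member, 5.1 kcal/mol, is lower than that for the 3-pyridyl member, 7.0 kcal/mol.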